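Two bonds are at stake in `C[C@:1]1([CH:3]=O)[CH:5]=[CH:9][CH:8]=[C:7]1c1cccnc1>>C[C:1]1=[C:7](c2cccnc2)[CH:8]=[CH:9][C@@H:5]1[CH:3]=O`: C3-C5 forms and C3-C1 breaks. The formyl carbon C3 starts on C1, the ring carbon that also carries the methyl group, and ends on the neighbouring ring carbon C5, which keeps its hydrogen. The ring of five carbon atoms stays closed and keeps its pyridine substituent. In the drawn product, C1-C7 rises to a double bond and C9-C8 rises to a double bond, while C5-C9 drops to a single bond and C8-C7 drops to a single bond. The step drawn here, read from left to right, is a [1,5]-sigmatropic shift of an acyl group around a cyclopentadiene ring.

How high is the saddle point between these two structures? Which kind of energy stands behind the word barrier, and from which starting point is it counted?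

Turning to the energies, what follows is electronic energy at ωB97M-V/def2-TZVP on geometries from B3LYP-D3(BJ)/def2-SVP in the gas phase wherever nothing else is named, with each barrier counted from the reactant at its lowest located minimum. The climb from `C[C@]1(C=O)C=CC=C1c1cccnc1` to the saddle point comes out as a 15.5 kcal/mol barrier in electronic energy above the reactant at its lowest located minimum at ωB97M-V/def2-TZVP//B3LYP-D3(BJ)/def2-SVP in the gas phase. With zero-point energy included, the calculation arrives at a 14.5 kcal/mol barrier in electronic energy with zero-point energy above the reactant at its lowest located minimum at ωB97M-V/def2-TZVP//B3LYP-D3(BJ)/def2-SVP in the gas phase. Going from electronic energy to electronic energy with zero-point energy at B3LYP-D3(BJ)/def2-SVP in the gas phase moves the barrier, counted from the reactant at its lowest located minimum, by 1.0 kcal/mol, which counts as about the same. Enthalpy comes next, and here the step has a 14.2 kcal/mol barrier in enthalpy above the reactant at its lowest located minimum at ωB97M-V/def2-TZVP//B3LYP-D3(BJ)/def2-SVP in the gas phase. Going from electronic energy to enthalpy at B3LYP-D3(BJ)/def2-SVP in the gas phase lowers the barrier, counted from the reactant at its lowest located minimum, by 1.3 kcal/mol. The harmonic treatment of free energy yields a 14.9 kcal/mol barrier in free energy (harmonic, 1 atm) above the reactant at its lowest located minimum at ωB97M-V/def2-TZVP//B3LYP-D3(BJ)/def2-SVP in the gas phase. Going from electronic energy to free energy (harmonic, 1 atm) at B3LYP-D3(BJ)/def2-SVP in the gas phase moves the barrier, counted from the reactant at its lowest located minimum, by 0.6 kcal/mol, which counts as about the same.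

The treatment of low modes after Grimme gives each vibration an entropy between that of a harmonic oscillator and that of a free rotor, closer to the rotor the softer the vibration, while zero-point energy and enthalpy stay harmonic. With that treatment the saddle point stands at a 14.8 kcal/mol barrier in free energy (low modes after Grimme, 1 atm) above the reactant at its lowest located minimum at ωB97M-V/def2-TZVP//B3LYP-D3(BJ)/def2-SVP in the gas phase. Going from electronic energy to free energy (low modes after Grimme, 1 atm) at B3LYP-D3(BJ)/def2-SVP in the gas phase moves the barrier, counted from the reactant at its lowest located minimum, by 0.7 kcal/mol, which counts as about the same. The standard state is the remaining choice. For the harmonic treatment, the molar standard state yields a 14.9 kcal/mol barrier in free energy (harmonic, 1 M) above the reactant at its lowest located minimum at ωB97M-V/def2-TZVP//B3LYP-D3(BJ)/def2-SVP in the gas phase. For the treatment after Grimme, the same standard state yields a 14.8 kcal/mol barrier in free energy (low modes after Grimme, 1 M) above the reactant at its lowest located minimum at ωB97M-V/def2-TZVP//B3LYP-D3(BJ)/def2-SVP in the gas phase.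

The minimum at the reactant end of the path is a starting point of its own, and from there the calculation has a 15.5 kcal/mol barrier in electronic energy above the minimum at the reactant end of the path at ωB97M-V/def2-TZVP//B3LYP-D3(BJ)/def2-SVP in the gas phase.

Where does the step lead? The path shows a reaction energy in electronic energy between the minima at the two ends of the path at B3LYP-D3(BJ)/def2-SVP in the gas phase that comes to 1.5 kcal/mol. The step has a reaction energy in electronic energy between the minima at the two ends of the path at ωB97M-V/def2-TZVP//B3LYP-D3(BJ)/def2-SVP in the gas phase that comes to 0.6 kcal/mol.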